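`CC[C:6](=[O:3])/[C:7](C(F)(F)F)=[C:4](/C)[O:1][C:2](C)=O>>CC/[C:6]([O:3][C:2](C)=O)=[C:7](\C(F)(F)F)[C:4](C)=[O:1]`

`CC[C:6](=[O:3])/[C:7](C)=[C:4](/C)[O:1][C:2](C)=O>>CC/[C:6]([O:3][C:2](C)=O)=[C:7](\C)[C:4](C)=[O:1]`

The two reactions drawn here belong to one class: read from left to right, each is a 1,5-shift of an acyl group between the two oxygens of an enol ester of a 1,3-dicarbonyl compound.

One group separates the two structures: the trifluoromethyl member carries a trifluoromethyl group on C7 where the methyl member carries a methyl group, and nothing else differs. Each reactant is an enol ester. C4, which bears a methyl group, is joined by a double bond to C7 and through O1 to the acetyl carbon C2. C7 also holds the ketone carbon C6, which bears an ethyl group and the carbonyl oxygen O3. In both reactions O3-C2 forms and O1-C2 breaks, so the acetyl group, attached to O1 in the reactant, is attached to O3 in the product. As drawn, C6-C7 rises to a double bond, C4-O1 rises to a double bond, O3-C6 drops to a single bond and C7-C4 drops to a single bond. The group that differs stands on C7, the middle atom of the chain O3, C6, C7, C4, O1. No bond to C7 forms or breaks; its bonds to C6 and C4 change in order, and its bond to the varied group stays as drawn. C7 is next to C6 and C4, the two carbons that bear the oxygens. Each product is an enol ester at C6, which keeps the ethyl group, and C4 is now a methyl ketone carbon with O1 as its carbonyl oxygen.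

No lower barrier is named where the two lie within 1.0 kcal/mol; the two barriers have the same kind of zero: the reactant at its lowest located minimum; every barrier below is computed at B3LYP-D3(BJ)/def2-SVP in the gas phase; both kinds of energy rest on the geometries computed at B3LYP-D3(BJ)/def2-SVP, and the harmonic frequencies are computed there too; the free energies are for 298.15 K, each molecule taken as an ideal gas at 1 atm. For the trifluoromethyl member the barrier in electronic energy is 10.1 kcal/mol, for the methyl member it is 12.7 kcal/mol: the two lie 2.6 kcal/mol apart, and the trifluoromethyl member has the lower barrier. The barriers in free energy are 11.6 kcal/mol for the trifluoromethyl member and 13.5 kcal/mol for the methyl member; the gap is 1.9 kcal/mol, and the lower barrier is the trifluoromethyl member's. The change from electronic energy to free energy moves the trifluoromethyl member's barrier by +1.5 kcal/mol and the methyl member's by +0.8 kcal/mol; the gap, the methyl member's barrier less the trifluoromethyl member's, goes from +2.6 kcal/mol to +1.9 kcal/mol: a move of 0.7 kcal/mol. Among 311 counted pairs that 235 reactions of the class form, a single barrier moves by a median of 0.6 kcal/mol, the gap of a pair by a median of 0.4 kcal/mol, signs left aside; eight of ten gaps stay within 0.7 kcal/mol; 175 of the pairs have a gap that is called in electronic energy: in free energy the order is kept in 148 of these, turned round in none and too close to call in 27; this pair is one of those counted. Where a further pair of the class comes in, the gap in electronic energy stands for the gap in free energy, give or take 0.7 kcal/mol in eight cases of ten; against a gap's 0.4 kcal/mol, a barrier's own median move is 0.6 kcal/mol: more, but not twice as much; these numbers leave aside how near the harmonic treatment comes to the truth. For this pair the gap's move is 0.7 kcal/mol: within the 0.7 kcal/mol that covers eight cases of ten; the order of the two holds, with the trifluoromethyl member the lower in electronic energy as in free energy.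

How often such an estimate holds was counted on some computed cases of the class; for further cases it may hold less often.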